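Exam question: how high is the barrier of the step `[N-:3]=[N+:7]=[O:2].COCC[C:5]#[CH:4]>>COCC[c:5]1[o:2][n:7][n:3][cH:4]1`, and what does its transition state look like?

The forecaster thought at once that nitrous oxide would be a weak and rather inert dipole. The step drawn here, read from left to right, is a 1,3-dipolar cycloaddition of nitrous oxide to an alkyne. Partner A is `[N-:3]=[N+:7]=[O:2]`, which bears O2, N3 and N7, and partner B is `[CH:4]#[C:5]CCOC`, which bears C4 and C5. In the drawn product, C5 carries the methoxyethyl chain and C4 carries the hydrogen, and the new ring holds five atoms: C5, O2, N7, N3 and C4. Two bonds form, O2-C5 and N3-C4.

The forecaster reasoned that the oxygen end would be reluctant to bond to carbon. It reasoned that the methoxyethyl chain would be electronically mild and would polarise the triple bond only weakly. Partner B should then be a modest partner as well. Both facts should put the barrier well above that of a good dipole with an activated alkyne. The forecaster judged that the negatively charged N3 would be the better bond-former. N3-C4 should therefore be the more developed bond at the transition state, while O2-C5 should stay clearly longer. The forecaster assumed that the product ring would be only moderately stabilised, and that the step would release no great amount of energy. The transition state should then be central on the path, with both new bonds partly formed and neither partner yet close to the product.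

The answer now passes to the calculation. Energies are given in electronic energy at ωB97M-V/def2-TZVP//B3LYP-D3(BJ)/def2-SVP in the gas phase and a barrier is counted from the complex of the two partners, unless something else is named. The structure at the top of the path carries a single imaginary frequency of 499i cm-1. The path runs in one stage. O2-C5 makes up 37% of the stretching of the two forming bonds in the imaginary mode, and N3-C4 makes up 63% of the stretching of the two forming bonds in the imaginary mode.

The height of that structure is what the question asked first, and the calculation gives a 30.9 kcal/mol barrier at ωB97M-V/def2-TZVP//B3LYP-D3(BJ)/def2-SVP in the gas phase, in electronic energy, above the complex of the two partners. The blind forecast of 28.0 kcal/mol for the barrier in electronic energy above the complex of the two partners at ωB97M-V/def2-TZVP//B3LYP-D3(BJ)/def2-SVP in the gas phase lies 2.9 kcal/mol under the calculated value. For the whole step, the calculation has a -43.3 kcal/mol reaction energy at ωB97M-V/def2-TZVP//B3LYP-D3(BJ)/def2-SVP in the gas phase, in electronic energy, between the minima at the two ends of the path. At this level, the step releases more energy than the forecaster assumed. As for the frontier orbitals, the gap from the HOMO of partner A to the LUMO of partner B at B3LYP-D3(BJ)/def2-SVP, 10.5 eV, is larger than the gap from the HOMO of partner B to the LUMO of partner A at B3LYP-D3(BJ)/def2-SVP, 6.7 eV.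

Now the geometry of the saddle point, bond by bond. On the oxygen side, the optimised structure has an O2-C5 distance of 2.16 Å at the transition state. The forecast of 2.35 Å for O2-C5 is 0.19 Å longer than the calculated value. The closed ring has an O2-C5 distance of 1.33 Å at the product end of the path. On the nitrogen side, the saddle point has an N3-C4 distance of 2.01 Å at the transition state. The forecast of 2.05 Å for N3-C4 is 0.04 Å longer than the calculated value and counts as a hit. The same ring has an N3-C4 distance of 1.37 Å at the product end of the path.

The electrons are the last question. The charges are IAO charges and the bond orders are of Wiberg's kind, in the IAO basis, at B3LYP-D3(BJ)/def2-SVP. The bond order of O2-C5 at the transition state, 0.27, is smaller than that of N3-C4, 0.39. Within the bonds that the partners bring along, the saddle point has a bond order of 1.43 for O2-N7 at the transition state, a bond order of 2.12 for N7-N3 and a bond order of 2.47 for C5-C4. O2-C5 stands at 22% of its change in bond order, while N3-C4 stands at 31% of its change in bond order. The two forming bonds have made 27% of their change in bond order on average. The blind forecast that the transition state would be central does not hold: this is an early transition state.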